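Two labelled bonds define this case, shown in `CS[C:8](=[S:6])[O:9][c:2]1ccc(C(C)=O)cc1>>CS[C:8]([S:6][c:2]1ccc(C(C)=O)cc1)=[O:9]`: C2-S6 forms and C2-O9 breaks. The step drawn here, read from left to right, is a 1,3 shift of an aryl group from oxygen to sulfur in O-aryl thiono compounds. In the drawn reactant, the ring carbon C2 carries O9, and O9 is joined to C8, which also bears S6 through a double bond and keeps a methylthio group. Read from the drawing, O9-C8 rises to a double bond and C8-S6 drops to a single bond. The acetyl group on the ring is drawn alike on both sides. How high does the saddle point of this shift stand above the reactant? How far does that figure depend on the kind of energy quoted, and how far does it move when the same geometries are taken to other levels?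

The setting, unless another is named: electronic energy, ωB97M-V/def2-TZVP//B3LYP-D3(BJ)/def2-SVP, the gas phase, with a barrier measured from the reactant at its lowest located minimum. The calculation finds a barrier of 39.7 kcal/mol above the reactant at its lowest located minimum, in electronic energy at ωB97M-V/def2-TZVP//B3LYP-D3(BJ)/def2-SVP in the gas phase. The same saddle point can be quoted in other kinds of energy, taken here one at a time. Zero-point energy is the vibrational energy that a molecule retains even in its lowest vibrational state. With that term in place, the step shows a barrier of 38.2 kcal/mol above the reactant at its lowest located minimum, in electronic energy with zero-point energy at ωB97M-V/def2-TZVP//B3LYP-D3(BJ)/def2-SVP in the gas phase. Passing to enthalpy, the step has a barrier of 38.0 kcal/mol above the reactant at its lowest located minimum, in enthalpy at ωB97M-V/def2-TZVP//B3LYP-D3(BJ)/def2-SVP in the gas phase. Free energy in its harmonic form brings a barrier of 39.8 kcal/mol above the reactant at its lowest located minimum, in free energy (harmonic, 1 atm) at ωB97M-V/def2-TZVP//B3LYP-D3(BJ)/def2-SVP in the gas phase. A separate treatment of the low modes yields a barrier of 38.8 kcal/mol above the reactant at its lowest located minimum, in free energy (low modes after Grimme, 1 atm) at ωB97M-V/def2-TZVP//B3LYP-D3(BJ)/def2-SVP in the gas phase. The standard state is the next choice. The harmonic treatment then has a barrier of 39.8 kcal/mol above the reactant at its lowest located minimum, in free energy (harmonic, 1 M) at ωB97M-V/def2-TZVP//B3LYP-D3(BJ)/def2-SVP in the gas phase, and the treatment of the low modes has a barrier of 38.8 kcal/mol above the reactant at its lowest located minimum, in free energy (low modes after Grimme, 1 M) at ωB97M-V/def2-TZVP//B3LYP-D3(BJ)/def2-SVP in the gas phase.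

Now the geometries stay and the level is exchanged. With the saddle point and the minima on both sides kept as optimised at B3LYP-D3(BJ)/def2-SVP, the barrier in electronic energy above the reactant at its lowest located minimum in the gas phase comes to 38.5 kcal/mol at B3LYP-D3(BJ)/def2-SVP, 36.7 kcal/mol at PBE0-D3(BJ)/def2-TZVP, 42.6 kcal/mol at ωB97X-D/def2-SVP, 40.2 kcal/mol at ωB97X-D/def2-TZVP and 39.7 kcal/mol at ωB97M-V/def2-TZVP. Each of these can also be set against the level of the geometries themselves. Taking the levels in turn, in electronic energy in the gas phase, the change from B3LYP-D3(BJ)/def2-SVP to PBE0-D3(BJ)/def2-TZVP//B3LYP-D3(BJ)/def2-SVP lowers the barrier, counted from the reactant at its lowest located minimum, by 1.8 kcal/mol. Likewise, in electronic energy in the gas phase, the change from B3LYP-D3(BJ)/def2-SVP to ωB97X-D/def2-SVP//B3LYP-D3(BJ)/def2-SVP raises the barrier, counted from the reactant at its lowest located minimum, by 4.1 kcal/mol. In the same way, in electronic energy in the gas phase, the change from B3LYP-D3(BJ)/def2-SVP to ωB97X-D/def2-TZVP//B3LYP-D3(BJ)/def2-SVP raises the barrier, counted from the reactant at its lowest located minimum, by 1.7 kcal/mol.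

Where does the step lead, once S6 is bonded to C2 and O9 is bonded to C8 alone? The path shows a -13.1 kcal/mol reaction energy between the minima at the two ends of the path, in electronic energy at B3LYP-D3(BJ)/def2-SVP in the gas phase. The step carries a -14.3 kcal/mol reaction energy between the minima at the two ends of the path, in electronic energy at ωB97M-V/def2-TZVP//B3LYP-D3(BJ)/def2-SVP in the gas phase.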